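`C[N:4]([SiH3:7])[C:5](OC1CC1)=[O:3]`

On the left, N4 carries three groups: a methyl group, a silyl group whose silicon, Si7, otherwise bears only hydrogens, and the carbonyl carbon C5. C5 is double-bonded to O3 and carries a cyclopropyloxy group through its other oxygen. N4 and O3 are both attached to C5, and Si7 sits on N4. The reaction as drawn is `C[N:4]([SiH3:7])[C:5](OC1CC1)=[O:3]>>C/[N:4]=[C:5](\OC1CC1)[O:3][SiH3:7]`. Si7-O3 forms and Si7-N4 breaks, while N4-C5 rises to a double bond and C5-O3 drops to a single bond. As drawn, from left to right, this step is a 1,3-shift of a silyl group from nitrogen to oxygen.

From the structures one would expect silicon to bridge N4 and O3 on its way across. The forecaster reasoned that silicon would tolerate this bridging by expanding its coordination. It reasoned that a group with only hydrogens on silicon would reach the bridged arrangement with ease. The partial loss of delocalization in the carbamate should still cost energy at the transition state. The forecaster judged the barrier accessible. The exchange of a silicon-nitrogen bond for a stronger silicon-oxygen bond was expected to drive the step. The forecaster expected part of that gain to be paid back by the loss of the carbonyl and its delocalization. On balance the product should sit below the reactant.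

Turning to the calculation, energies are given in electronic energy at ωB97M-V/def2-TZVP//B3LYP-D3(BJ)/def2-SVP in the gas phase, unless something else is named, and a barrier is counted from the reactant at its lowest located minimum. For the step as a whole, the calculation finds a barrier in electronic energy above the reactant at its lowest located minimum at ωB97M-V/def2-TZVP//B3LYP-D3(BJ)/def2-SVP in the gas phase that comes to 17.2 kcal/mol. As to the height of this saddle point, the blind forecast of 23.0 kcal/mol for the barrier in electronic energy above the reactant at its lowest located minimum at ωB97M-V/def2-TZVP//B3LYP-D3(BJ)/def2-SVP in the gas phase came out 5.8 kcal/mol too high.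

That figure is the start of a series. Zero-point energy brings us to a barrier in electronic energy with zero-point energy above the reactant at its lowest located minimum at ωB97M-V/def2-TZVP//B3LYP-D3(BJ)/def2-SVP in the gas phase that comes to 16.9 kcal/mol. The enthalpy entry is a barrier in enthalpy above the reactant at its lowest located minimum at ωB97M-V/def2-TZVP//B3LYP-D3(BJ)/def2-SVP in the gas phase that comes to 16.4 kcal/mol. The harmonic treatment of free energy yields a barrier in free energy (harmonic, 1 atm) above the reactant at its lowest located minimum at ωB97M-V/def2-TZVP//B3LYP-D3(BJ)/def2-SVP in the gas phase that comes to 18.6 kcal/mol. Treating the low modes after Grimme yields a barrier in free energy (low modes after Grimme, 1 atm) above the reactant at its lowest located minimum at ωB97M-V/def2-TZVP//B3LYP-D3(BJ)/def2-SVP in the gas phase that comes to 17.8 kcal/mol.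

The standard state names the reference to which a free energy is tied: a fixed pressure for a gas, a fixed concentration for a dissolved species. On the concentration footing, the harmonic treatment stands at a barrier in free energy (harmonic, 1 M) above the reactant at its lowest located minimum at ωB97M-V/def2-TZVP//B3LYP-D3(BJ)/def2-SVP in the gas phase that comes to 18.6 kcal/mol. The treatment after Grimme stands at a barrier in free energy (low modes after Grimme, 1 M) above the reactant at its lowest located minimum at ωB97M-V/def2-TZVP//B3LYP-D3(BJ)/def2-SVP in the gas phase that comes to 17.8 kcal/mol.

The step leads on to the silyl imidate form of the product. The step has a reaction energy of 10.9 kcal/mol in electronic energy between the minima at the two ends of the path at ωB97M-V/def2-TZVP//B3LYP-D3(BJ)/def2-SVP in the gas phase. The path shows a reaction energy of 12.5 kcal/mol in electronic energy between the minima at the two ends of the path at B3LYP-D3(BJ)/def2-SVP in the gas phase. The two sides show a reaction energy of 11.0 kcal/mol in electronic energy between the separate, relaxed molecules of the two sides at ωB97M-V/def2-TZVP//B3LYP-D3(BJ)/def2-SVP in the gas phase. The blind forecast of -5.0 kcal/mol for the reaction energy in electronic energy between the separate, relaxed molecules of the two sides at ωB97M-V/def2-TZVP//B3LYP-D3(BJ)/def2-SVP in the gas phase came out 16.0 kcal/mol too low.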